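The forecaster saw the structures, the bonds that change, the level, the medium and the question. It saw no number of the calculation. I start from the same place.

The reactant is `CC[O:1]/[C:9](=[N:8]\C)[C:4](C)=[C:2]=[O:7]` and the product is `CC[O:1][C:2]([C:4](C)=[C:9]=[N:8]C)=[O:7]`. I read the reactant atom by atom. An ethoxy group hangs on C9 through O1. C9 carries a double bond to N8, and N8 bears a methyl group. C9 is also joined to C4. C4 bears a methyl group and a double bond to C2. C2 carries a double bond to O7. Now the product. O1 sits on C2. C2 keeps O7, so this end is an ester group. C4 is now double bonded to C9, and C9 keeps N8. So the ethoxy group has moved from one end of the chain to the other.

The step drawn here, read from left to right, is a 1,3-shift that turns an imidoylketene into an oxoketenimine.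

I list what must happen. O1-C2 forms. O1-C9 breaks. C9-C4 rises to a double bond. C4-C2 drops to a single bond. C9-N8 and C2-O7 are drawn double on both sides. I leave those two aside for now. The methyl groups and the ethyl chain stay as they are.

Now the forecast. The forecaster reasoned that C2 should be strongly electrophilic. It expected the lone pair on O1 to reach C2 in the molecular plane. The forecaster argued that this route should leave the out-of-plane pi system undisturbed. The forecaster thought that the nitrogen on C9 should stabilize the partial positive charge at C9 as O1 leaves. It expected a cost on the other side: the oxygen would have to bridge two carbons separated by one atom, with bending at C4. The forecaster judged the barrier by setting that approach against that cost.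

The forecaster reasoned that the ester carbonyl gained should be worth more than the imidate lost. It expected the product to lie somewhat below the reactant. It concluded that the transition state should be central. It expected both carbon-oxygen distances to be stretched partial bonds of similar length. The forming bond to C2 should be slightly longer than the breaking bond to C9.

Now I go to the calculation. Energies are given in electronic energy at ωB97M-V/def2-TZVP//B3LYP-D3(BJ)/def2-SVP in the gas phase, unless something else is named, and a barrier is counted from the reactant at its lowest located minimum. How do the two ends compare? The calculation arrives at a reaction energy in electronic energy between the separate, relaxed molecules of the two sides at ωB97M-V/def2-TZVP//B3LYP-D3(BJ)/def2-SVP in the gas phase that comes to -11.1 kcal/mol.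

What does a surrounding medium do to the climb? In the calculation, going from the gas phase to the SMD (solvation model based on density) continuum model of toluene at B3LYP-D3(BJ)/def2-SVP, in electronic energy, moves the barrier, counted from the reactant at its lowest located minimum, by 0.6 kcal/mol, which counts as about the same. I ask the same of a second medium. Going from the gas phase to the SMD (solvation model based on density) continuum model of acetonitrile at B3LYP-D3(BJ)/def2-SVP, in electronic energy, moves the barrier, counted from the reactant at its lowest located minimum, by 0.9 kcal/mol, which counts as about the same.

Now the height of the saddle point. Keeping the structures of the saddle point and of the minima on both sides as B3LYP-D3(BJ)/def2-SVP gave them, the barrier in electronic energy above the reactant at its lowest located minimum in the gas phase is 19.6 kcal/mol at B3LYP-D3(BJ)/def2-SVP, 24.5 kcal/mol at M06-2X/6-311+G(d,p), 24.3 kcal/mol at M06-2X/def2-TZVP, 22.2 kcal/mol at ωB97X-D/6-311+G(d,p) and 22.2 kcal/mol at ωB97M-V/def2-TZVP. The blind forecast of 27.0 kcal/mol for the barrier in electronic energy above the reactant at its lowest located minimum at ωB97M-V/def2-TZVP//B3LYP-D3(BJ)/def2-SVP in the gas phase was 4.8 kcal/mol too high.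

I turn to the geometry and take the bond that breaks. The calculation starts it at an O1-C9 distance of 1.38 Å at the reactant end of the path and carries it to an O1-C9 distance of 1.72 Å at the transition state. For that distance, the forecast of 1.72 Å for O1-C9 was exactly right, which counts as a hit.

The forming bond comes next. The saddle point has an O1-C2 distance of 1.67 Å. The forecast of 1.88 Å for O1-C2 was 0.21 Å too long. O1-C9 at the transition state, 1.72 Å, is longer than O1-C2, 1.67 Å. The path ends with an O1-C2 distance of 1.35 Å at the product end of the path.

How do the bonds change along the path? Along the path the bonds change in one stage. I need a measure for the rest. Bond orders are Wiberg bond orders in the IAO basis and charges are IAO charges, at B3LYP-D3(BJ)/def2-SVP. The two bonds to O1 carry a bond order of 0.56 for O1-C2 at the transition state and a bond order of 0.52 for O1-C9. Along the chain I find a bond order of 1.23 for C9-C4 and a bond order of 1.33 for C4-C2. The two bonds I left aside carry a bond order of 1.99 for C9-N8 and a bond order of 1.85 for C2-O7.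

Now the same thing as a share of the whole change. O1-C2 has made 52% of its change in bond order. Its partner on O1 comes next: O1-C9 has made 47% of its change in bond order. On average the two forming and breaking bonds stand at 49% of their change in bond order. As for the look of the saddle point, the blind forecast that the transition state would be central holds: this is a central transition state.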